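`Cc1ccc(/[CH:9]=[S+:7]/[O-:2])cc1.FC(F)(F)[C:3]#[CH:1]>>Cc1ccc([C@@H:9]2[S:7][O:2][C:3](C(F)(F)F)=[CH:1]2)cc1`

`CC(C)/[CH:9]=[S+:7]/[O-:2].FC(F)(F)[C:3]#[CH:1]>>CC(C)[C@H:9]1[S:7][O:2][C:3](C(F)(F)F)=[CH:1]1`

Each of the two reactions drawn here, read from left to right, is a 1,3-dipolar cycloaddition of a sulfine (a thiocarbonyl oxide) to an alkyne.

The single change between the two structures is the group on C9: in the 4-methylphenyl member it is a benzene ring with a methyl group opposite the point of attachment, and in the isopropyl member it is a carbon bearing two methyl groups. This group is attached directly to C9, an atom that gains a new bond in the reaction. In each member the sulfine is a three-atom chain: C9 carries one hydrogen besides the varied group and is double-bonded to S7, and S7 carries O2, with a formal positive charge on S7 and a formal negative charge on O2. The alkyne, identical in the two reactions, is a terminal one: C1 bears a hydrogen, and C3 bears a trifluoromethyl group. Two bonds form, C9-C1 and O2-C3, which join the two ends of the chain to the two alkyne carbons. C9-S7 drops to a single bond, and the triple bond C1-C3 becomes a double bond. None of the drawn connections between atoms is lost. Each product is a neutral five-membered ring running C9, S7, O2, C3, C1, with sulfur and oxygen adjacent. In it, C9 is a saturated stereocentre bearing the varied group, a hydrogen, S7 and C1.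

The kind of energy and the level stay the same throughout: electronic energy, at B3LYP-D3(BJ)/def2-SVP; at 1.0 kcal/mol or less a gap counts as too close to call; for either member a barrier is the height above the separated molecules; the energies in both media rest on the geometries optimised in the gas phase. In the gas phase the barrier is 8.0 kcal/mol for the 4-methylphenyl member and 9.2 kcal/mol for the isopropyl member: the 4-methylphenyl member has the lower barrier, by 1.2 kcal/mol. In a conductor-like polarizable continuum model of toluene, the 4-methylphenyl member has a barrier of 9.0 kcal/mol and the isopropyl member one of 9.9 kcal/mol, a gap of 0.9 kcal/mol: too close to call. The 4-methylphenyl member's barrier moves by +1.0 kcal/mol from the gas phase to the conductor-like model of toluene, the isopropyl member's by +0.7 kcal/mol: the gap (the isopropyl member's barrier less the 4-methylphenyl member's) goes from +1.2 kcal/mol to +0.9 kcal/mol and so moves by 0.3 kcal/mol. Among 562 counted pairs that 457 reactions of the class form, barriers move by 1.6 kcal/mol in the median, gaps by 0.2 kcal/mol, each taken without its sign; in eight of ten pairs the gap moves by 0.5 kcal/mol at most; counted over the 276 pairs whose gap is called in the gas phase: the same order in the conductor-like model of toluene in 243, the other order in none, too close to call in 33; this pair is one of those counted. Should a further pair of this class come up, the gap in the conductor-like model of toluene is estimated as the gap in the gas phase, plus or minus 0.5 kcal/mol in eight cases of ten; the barriers themselves move at least twice as far: 1.6 kcal/mol in the median against 0.2 kcal/mol; none of these numbers says how accurate the continuum model is. This pair's gap moves by 0.3 kcal/mol, within the allowance of 0.5 kcal/mol; the pair's order, called in the gas phase, comes too close to call in the conductor-like model of toluene.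

How often such an estimate holds was counted on some computed cases of the class; for further cases it may hold less often.

A basis as small as def2-SVP describes oxidised sulfur poorly. Outside that comparison, on the same geometries, the more reliable ωB97M-V/def2-TZVP gives gas-phase barriers of 16.8 kcal/mol for the 4-methylphenyl member and 19.2 kcal/mol for the isopropyl member. In toluene, by the same solvent shifts as above, they become 17.8 kcal/mol for the 4-methylphenyl member and 19.9 kcal/mol for the isopropyl member, so there the 4-methylphenyl member has the lower barrier.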